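`C(N1CCC(CC1)c1cc(NC(C)=O)ccc1)CCn1c(=O)c2ccc[cH:5][c:1]2[c:8]([n:7]1)-[c:6]1[cH:2]c(cc(F)[c:4]1[F:9])F`

The part that moves is the fluorinated phenyl ring, joined through C6-C8 to the carbon of the fused lactam beside ring nitrogen N7, in this molecule: `C(N1CCC(CC1)c1cc(NC(C)=O)ccc1)CCn1c(=O)c2ccc[cH:5][c:1]2[c:8]([n:7]1)-[c:6]1[cH:2]c(cc(F)[c:4]1[F:9])F`. The motion is the passage of two joined aromatic rings through one plane. Next to the axis, C4 bears a fluorine, C2 bears a hydrogen, C1 belongs to a fused ring and N7 is bare. Going through the plane brings C4 past N7 and C2 past C1. The piperidine and the anilide hang from a long chain on the other ring nitrogen, far from the turning bond. Both energies and geometries were computed with a neural network potential named OrbMol v2.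

The forecaster set the long side chain aside, reasoning that it sat too far away to affect this turn. The main cost, in the forecaster's view, lay in the flat form, where H2 was driven against H5 across the ring fusion at C1, the same clash that keeps an aryl group on a naphthalene out of the plane. On the other side F9 came up beside N7, and the forecaster saw little steric trouble there but real electrostatic repulsion between lone pairs, a penalty that a plain hydrogen in that seat would have escaped. The forecaster allowed that the two rings could splay and bend to relieve part of this cost, and judged the conjugation regained in the plane to be weak. For the minimum, the forecaster reasoned that H5 and the fluorine pushed the rings well out of plane, while residual conjugation held them back from a right angle. The fluorine side seemed only modestly bulky, and the forecaster set the twist with that in mind.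

The calculation then puts both forecasts to the test. Barriers count from the starting minimum, as gas-phase electronic energy, if nothing else is said. The turn passes over a saddle point 11.5 kcal/mol above the start in electronic energy, and it costs a free energy barrier of 12.3 kcal/mol at 298 K (Grimme's treatment of low modes). A single starting conformer underlies the barrier. The guess of 9.0 kcal/mol for the barrier in electronic energy turned out 2.5 kcal/mol too low. At the transition state the twist about C6-C8 comes to 12°; it is about 55° in the first minimum and about 60° in the second minimum. The forecast of 58° for the twist at the start was about 3° too wide. Where C4 passes N7, F9···N7 closes to 2.52 Å in the transition state. At the transition state, where C2 meets C1, H2···H5 is down to 1.66 Å. The angle C2-C6-C8 reads 124° in the transition state, against 121° in the first minimum and 121° in the second minimum. In the first minimum C6-C8 is 1.49 Å, at the transition state 1.50 Å, in the second minimum 1.49 Å. The potential imitates ωB97M-V in def2-TZVPD. The end minus the start comes to 0.3 kcal/mol in electronic energy, and the two count as level. In free energy at 298 K, end minus start is 0.4 kcal/mol. Only this passage was computed, not the one that brings C4 past C1.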